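We put the step on the board: `[Rh+2:5]<-1<-2<-3<-4(<-[n:6]5c6c(c([nH]c5-c5[cH:3]ccs5)=O)c(cc(C)n6)C)(<-[c]5([c]4(C)[c]1(C)[c]2(C)[c-]53C)C)[O:1]C(C(C)(C)C)=[O:4]>>[Rh+2:5]<-1<-2<-3<-4<-5(<-[c-]6(C)[c]5([c]4(C)[c]3([c]26C)C)C)(<-[O:1]=C(C(C)(C)C)[OH:4])[c:3]2ccsc2-c2[n:6]1c1c(c([nH]2)=O)c(cc(n1)C)C`

We begin at the far end, on the pyridine ring with its methyl groups. That ring is fused to a pyrimidinone ring, which carries a carbonyl and a nitrogen with its hydrogen. The other nitrogen of that ring is N6, and it leans on Rh5. Beside N6 a ring carbon carries a thiophene, joined through the carbon next to sulfur, and the neighbouring thiophene carbon is C3, with H3 on it. Now we have reached the metal. At the start Rh5 bears pentamethylcyclopentadienyl and pivalate. The pivalate sits on Rh5 through O1, and its other oxygen, O4, stands free. What happens here is a carbon-hydrogen cleavage at rhodium in which a bound carboxylate takes the hydrogen. In the drawing Rh5-C3 and H3-O4 form while C3-H3 breaks. Rh5 ends up in a new ring through C3 and N6, and the pivalate turns into pivalic acid, held on Rh5 through O1. Behind both geometries and energies stands the neural network potential OrbMol v2. The complex bears one positive charge, and no counterion was included.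

The drawing leaves us with questions. Does the metal reach C3 before H3 has gone over to O4? Does H3 cross on a straight path or a bent one? Does the new ring already hold its shape at the transition state?

We take the forming contact first. At the saddle point Rh5-C3 comes to 2.27 Å; it is 2.75 Å in the reactant form and 2.04 Å in the product form. Then we follow the hydrogen from carbon to oxygen. C3-H3 moves from 1.08 Å in the reactant form to 1.32 Å at the saddle. H3-O4 passes from 1.32 Å at the saddle to 0.98 Å in the product form. At the transition state the angle C3-H3-O4 comes to 163°. Now we turn to the contacts that stay on the metal. Rh5-O1 goes from 2.04 Å through 2.09 Å at the saddle point to 2.17 Å. Rh5-N6 passes from 2.14 Å through 2.14 Å at the saddle to 2.13 Å. The angle N6-Rh5-C3 runs from 77° in the transition structure to 78° in the product form. The angle O1-Rh5-C3 is 100° at the saddle point.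

What does the climb cost, and where does the step end? OrbMol v2 imitates ωB97M-V/def2-TZVPD, and a small network taught at that level on like steps corrected its electronic energies. The electronic energies contain no zero-point energy, while a hydrogen moves in this step. The barrier is counted from the form with one free carboxylate arm, not from the chelate. Counting starts at the first minimum, in gas-phase electronic energy. On the board we write a climb of 7.8 kcal/mol to the saddle point. The path started from a single starting conformer. Counted from the start, the final form is 10.6 kcal/mol lower. Beside it we add a barrier that comes to 18.4 kcal/mol for the way back. The earlier and later steps of the cycle were not calculated.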